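`CO[Si:2]OC.CC[SiH3:8]`

Si2 carries two methoxy groups, each bound through its oxygen, and no hydrogen. Si8 carries an ethyl group and three hydrogens, H8 among them. The reaction as drawn is `CO[Si:2]OC.CC[SiH3:8]>>CC[SiH2:8][SiH:2](OC)OC`. Reading the two sides against each other, two bonds form and one breaks: Si2-Si8 forms, Si2-H8 forms and Si8-H8 breaks. H8 therefore moves from Si8 to Si2, and the two silicon atoms end up joined. On the left of the arrow Si2 has two neighbours, both oxygen; on the right it has four, namely the two oxygens, Si8 and H8. Si8 has four neighbours on both sides of the arrow, with Si2 standing in the place of H8. The ethyl group, the two other hydrogens on Si8 and both methoxy groups keep their bonds as drawn, and no ring forms.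

The step drawn here, read from left to right, is an insertion of a silylene into the Si-H bond of a hydrosilane. The silylene in this step bears two groups bonded through oxygen on its silicon.

To follow this change along the path, energies and bond orders are needed. Unless something else is named, barriers are counted from the complex of the two partners and given in electronic energy, in the gas phase, at B3LYP-D3(BJ)/def2-SVP. In the same way, bond orders are Wiberg bond orders in the IAO basis. The three distances to read at each point are Si2-Si8, Si2-H8 and Si8-H8, each with its bond order. Attention goes to Si2 and to H8, which is bound to Si8 on the left of the arrow. The point at 1% of the stretch of the path in which the bonds change has an electronic energy at B3LYP-D3(BJ)/def2-SVP in the gas phase of 3.7 kcal/mol above the complex of the two partners, with 3.26 Å for Si2-Si8 (bond order 0.07), 2.67 Å for Si2-H8 (0.03), 1.49 Å for Si8-H8 (0.92). The path runs in one stage.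

Where on the path does the transition state stand? The transition state lies at 74% of the stretch of the path in which the bonds change. What do the three bonds show at that point? The point at 74% of the stretch of the path in which the bonds change has an electronic energy at B3LYP-D3(BJ)/def2-SVP in the gas phase of 30.1 kcal/mol above the complex of the two partners, with 2.38 Å for Si2-Si8 (bond order 0.68), 1.80 Å for Si2-H8 (0.49), 1.73 Å for Si8-H8 (0.40). How high is the saddle point? The calculation gives a barrier that comes to 30.1 kcal/mol in electronic energy above the complex of the two partners at B3LYP-D3(BJ)/def2-SVP in the gas phase. Beside it stands a barrier that comes to 26.8 kcal/mol in electronic energy above the complex of the two partners at ωB97M-V/def2-TZVP//B3LYP-D3(BJ)/def2-SVP in the gas phase. How far have the bond changes come there? Judged by how far the bond changes have come at the transition state, 63% on average (under 40% early, over 60% late), the transition state is late; the per cent of the stretch says where it lies on the way, which is another measure.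

The bond to look at next is Si8-H8, along with the two bonds at Si2. The point at 98% of the stretch of the path in which the bonds change has an electronic energy at B3LYP-D3(BJ)/def2-SVP in the gas phase of 15.2 kcal/mol above the complex of the two partners, with 2.30 Å for Si2-Si8 (bond order 0.92), 1.58 Å for Si2-H8 (0.76), 2.26 Å for Si8-H8 (0.07). At 98% of that stretch the path is not yet at its end: the energy there lies 36.2 kcal/mol above the minimum at the product end of the path. The step as drawn has a -21.0 kcal/mol reaction energy in electronic energy between the minima at the two ends of the path at B3LYP-D3(BJ)/def2-SVP in the gas phase.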